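`COC(=O)[N-:4]/[N+:3](C)=[N:9]/C.O=[N+]([O-])[CH:1]=[CH2:5]>>COC(=O)[N:4]1[N:3](C)[N:9](C)[CH2:5][C@@H:1]1[N+](=O)[O-]`

`C/[N:9]=[N+:3](\C)[N-:4]C(=O)C(F)(F)F.O=[N+]([O-])[CH:1]=[CH2:5]>>C[N:9]1[N:3](C)[N:4](C(=O)C(F)(F)F)[C@@H:1]([N+](=O)[O-])[CH2:5]1`

One class holds both reactions shown: taken from left to right as drawn, either one is a 1,3-dipolar cycloaddition of an azimine to an alkene.

Same in both reactions: the alkene on the left-hand side, with its two carbons C1 and C5, a nitro group on C1 and C5 as a bare methylene end. Also the same is the three-nitrogen chain of the azimine, N9, N3 and N4, with a methyl group on N9 and another on N3. As drawn, N9-N3 is a double bond, N3 carries a plus charge and N4 a minus charge. Each left-hand side is two separate molecules.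

Each right-hand side is one molecule, built around a saturated ring of five atoms: N4, N3, N9, C5 and C1. Two bonds are new, and they are the same two in both reactions. N9-C5 forms and N4-C1 forms. N9-N3 drops to a single bond. C5-C1 drops to a single bond. The drawn charges on N3 and N4 are gone.

The one changed group stands on N4, on both sides of the arrow: the methoxycarbonyl member has a methoxycarbonyl group there, the trifluoroacetyl member a trifluoroacetyl group. N4 is itself an atom whose bonds change, as one end of the new bond to C1. On the right-hand side the group therefore hangs on the ring atom between N3 and C1.

What is compared throughout is the electronic reaction energy in the gas phase; two reaction energies within 1.0 kcal/mol of each other are too close to call; otherwise the more negative one is named as the lower; the structures of reactants and products were optimised once, at B3LYP-D3(BJ)/def2-SVP, and both levels use them; either member's reaction energy is a difference between the separate, relaxed molecules of the two sides: right-hand side less left-hand side.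

The methoxycarbonyl member has a reaction energy of -50.3 kcal/mol at B3LYP-D3(BJ)/def2-SVP, the trifluoroacetyl member one of -44.4 kcal/mol; the difference comes to 5.9 kcal/mol, and the lower value belongs to the methoxycarbonyl member.

At B3LYP-D3(BJ)/def2-TZVP the methoxycarbonyl member shows a reaction energy of -40.4 kcal/mol, the trifluoroacetyl member one of -32.6 kcal/mol; the difference comes to 7.8 kcal/mol, and the lower value belongs to the methoxycarbonyl member.

Run the trifluoroacetyl member's reaction forwards and the methoxycarbonyl member's backwards, on paper: the energy of that exchange is the trifluoroacetyl member's reaction energy less the methoxycarbonyl member's.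

Between B3LYP-D3(BJ)/def2-SVP and B3LYP-D3(BJ)/def2-TZVP the shifts in reaction energy are +9.9 kcal/mol for the methoxycarbonyl member, +11.8 kcal/mol for the trifluoroacetyl member; that takes the difference from +5.9 kcal/mol to +7.8 kcal/mol: a change of 1.9 kcal/mol.

Within the class (300 counted pairs from 222 reactions), 0.6 kcal/mol is the median size of a difference's change, 10.1 kcal/mol that of a reaction energy's shift; in eight pairs out of ten the change is 1.4 kcal/mol or less; of 235 pairs with a lower member at B3LYP-D3(BJ)/def2-SVP, that member is still the lower at B3LYP-D3(BJ)/def2-TZVP in 212, the other one in 1, and the call is too close in 22; the pairs counted for the class include this pair.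

Given a further pair from this class, the difference at B3LYP-D3(BJ)/def2-SVP is kept as the estimate at B3LYP-D3(BJ)/def2-TZVP, with 1.4 kcal/mol either way covering eight cases out of ten; the ranking is kept in 212 of 235 ranked pairs; single reaction energies are shifted at least twice as much, 10.1 kcal/mol against 0.6 kcal/mol in the median; whether either level is right in itself, these counts do not say.

This pair's own difference changes by 1.9 kcal/mol between the two settings, outside the rule's 1.4 kcal/mol; and the methoxycarbonyl member keeps the lower reaction energy from B3LYP-D3(BJ)/def2-SVP to B3LYP-D3(BJ)/def2-TZVP.

How often such an estimate holds was counted on some computed cases of the class; for further cases it may hold less often.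

With the geometries unchanged, a better level, ωB97M-V/def2-TZVP, gives reaction energies of -51.7 kcal/mol for the methoxycarbonyl member and -44.2 kcal/mol for the trifluoroacetyl member.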